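What sits on the reacting atoms? The step is drawn as `C/[N:3]=[N+:6](\C)[N-:5]C.N#CC[CH:9]=[CH2:4]>>C[N:3]1[N:6](C)[N:5](C)[C@H:9](CC#N)[CH2:4]1`. On the left, N3, N5 and N6 each carry a methyl group, N6 bears a formal positive charge and N5 a formal negative one. C9 carries the cyanomethyl group, and C4 is a bare methylene end. The step drawn here, read from left to right, is a 1,3-dipolar cycloaddition of an azimine to an alkene. Partner A is `C/[N:3]=[N+:6](\C)[N-:5]C`, which bears N3, N5 and N6, and partner B is `[CH2:4]=[CH:9]CC#N`, which bears C4 and C9.

What has to change? N3-C4 and N5-C9 form. The product is a ring of five atoms. C4-C9 drops to a single bond, and N3-N6 drops to a single bond. Following these changes takes a measure: the bond orders are of Wiberg's kind, in the IAO basis and the charges are IAO charges, at B3LYP-D3(BJ)/def2-SVP.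

What could be claimed before any calculation? The forecaster reasoned that the cyanomethyl group would make the approach to C9 the harder one. It expected N5-C9 to be the longer bond at the transition state, while the unsubstituted C4 should let N3 come in closer. The forecaster concluded that N3-C4 would be further along than N5-C9. The forecaster judged the dipole fairly reactive and the alkene unactivated, and it reasoned that the step would lose entropy on leaving the complex. It guessed a figure for the barrier from these points.

Each of those claims can be tested, but is there a single saddle point to test them on? The path runs in one stage, and the saddle point has a single imaginary frequency of 353i cm-1. How long are the forming bonds there? The optimised structure has lengths of 2.08 Å for N3-C4 and 2.15 Å for N5-C9 at the transition state. Taking the bond at the methylene end, the forecast of 2.15 Å for N3-C4 came out 0.07 Å too long, which counts as a hit. The forecast of 2.35 Å for N5-C9 came out 0.20 Å too long.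

A length is one thing and progress another, so how far has each forming bond come? At the saddle point the calculation has N3-C4 with a bond order of 0.41 and N5-C9 with a bond order of 0.38. N3-C4 has covered 41% of the way to its product bond order, and N5-C9 has covered 39% of the way to its product bond order. The blind forecast that N3-C4 would be further along than N5-C9 at the transition state does not hold: N3-C4 and N5-C9 are about equally far along at the transition state. The calculation assigns this structure a synchronicity of 0.97 at the transition state.

What of the bonds whose order has to fall? The same structure has C4-C9 with a bond order of 1.49 at the transition state, beside N3-N6 with a bond order of 1.27 and N6-N5 with a bond order of 1.28.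

Where does this point lie between the two ends? The forming bonds finish with N3-C4 at 1.46 Å at the product end of the path and N5-C9 at 1.48 Å. The two forming bonds have made 40% of their change in bond order on average at the transition state, and the saddle point is early.

Which way does charge move on the climb? The gap from the HOMO of partner A to the LUMO of partner B at B3LYP-D3(BJ)/def2-SVP, 4.8 eV, is smaller than the gap from the HOMO of partner B to the LUMO of partner A at B3LYP-D3(BJ)/def2-SVP, 7.2 eV. In the calculation, partner A has given up 0.05 e of charge at the transition state, and partner B has taken up 0.05 e of charge at the transition state.

What does the climb cost? Energies are given in free energy (low modes after Grimme, 1 M) at B3LYP-D3(BJ)/def2-TZVP//B3LYP-D3(BJ)/def2-SVP in the gas phase, unless something else is named, and a barrier is counted from the complex of the two partners. This step's numbers are for its exo transition state. The calculation gives a barrier in free energy (low modes after Grimme, 1 M) above the complex of the two partners at B3LYP-D3(BJ)/def2-TZVP//B3LYP-D3(BJ)/def2-SVP in the gas phase that comes to 17.7 kcal/mol. The blind forecast of 21.0 kcal/mol for the barrier in free energy (low modes after Grimme, 1 M) above the complex of the two partners at B3LYP-D3(BJ)/def2-TZVP//B3LYP-D3(BJ)/def2-SVP in the gas phase came out 3.3 kcal/mol too high.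

And where does the step end? It ends with a reaction energy of -16.1 kcal/mol in free energy (low modes after Grimme, 1 M) between the minima at the two ends of the path at B3LYP-D3(BJ)/def2-TZVP//B3LYP-D3(BJ)/def2-SVP in the gas phase. On the same geometries the more reliable ωB97M-V/def2-TZVP puts this step's reaction energy about 11 kcal/mol lower than B3LYP-D3(BJ)/def2-TZVP does, which would make it about -27 kcal/mol in free energy.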